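I start with what is drawn. Here is the step: `CC(C)C[S@@:7](=O)[O:5][C:1](C)(C)[C:9]#[CH:2]>>CC(C)C[S:7](=O)([CH:2]=[C:9]=[C:1](C)C)=[O:5]`. On the left, C1 carries two methyl groups and O5, and it is joined to C9, the inner carbon of a terminal alkyne whose outer carbon is C2. O5 links C1 to S7, and S7 also holds a second oxygen and an isobutyl group. On the right, S7 holds two oxygens, the isobutyl group and C2, while C2, C9 and C1 make up an allene with both methyl groups still on C1. So C2-S7 forms and C1-O5 breaks. C9-C1 rises to a double bond, C2-C9 drops from a triple to a double bond, and O5-S7 rises to a double bond. Going round the reacting atoms, I pass S7, O5, C1, C9 and C2: at the transition state they form a ring of five atoms.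

As drawn, from left to right, this step is a [2,3] rearrangement of a propargyl sulfinate to an allenyl sulfone.

How high is the climb to that saddle point? Which kind of energy am I quoting? Where does my count start? I take these in turn.

I fix my convention now: the setting, unless another is named: electronic energy, ωB97M-V/def2-TZVP//B3LYP-D3(BJ)/def2-SVP, the gas phase, with a barrier measured from the reactant at its lowest located minimum. The calculation gives a barrier of 31.2 kcal/mol in electronic energy above the reactant at its lowest located minimum at ωB97M-V/def2-TZVP//B3LYP-D3(BJ)/def2-SVP in the gas phase.

Next I bring in the vibrations. Zero-point energy is the vibrational energy that every molecule keeps even at absolute zero. With it in the count, I have a barrier of 30.0 kcal/mol in electronic energy with zero-point energy above the reactant at its lowest located minimum at ωB97M-V/def2-TZVP//B3LYP-D3(BJ)/def2-SVP in the gas phase. The barrier, counted from the reactant at its lowest located minimum, falls by 1.2 kcal/mol when electronic energy with zero-point energy takes the place of electronic energy at B3LYP-D3(BJ)/def2-SVP in the gas phase.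

Enthalpy is my next stop, and I write down a barrier of 29.8 kcal/mol in enthalpy above the reactant at its lowest located minimum at ωB97M-V/def2-TZVP//B3LYP-D3(BJ)/def2-SVP in the gas phase. The barrier, counted from the reactant at its lowest located minimum, falls by 1.4 kcal/mol when enthalpy takes the place of electronic energy at B3LYP-D3(BJ)/def2-SVP in the gas phase.

Free energy comes next, and I get a barrier of 30.4 kcal/mol in free energy (harmonic, 1 atm) above the reactant at its lowest located minimum at ωB97M-V/def2-TZVP//B3LYP-D3(BJ)/def2-SVP in the gas phase. The barrier, counted from the reactant at its lowest located minimum, moves by 0.8 kcal/mol when free energy (harmonic, 1 atm) takes the place of electronic energy at B3LYP-D3(BJ)/def2-SVP in the gas phase: the two values count as about the same.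

Now I turn to the low modes, and I record a barrier of 30.2 kcal/mol in free energy (low modes after Grimme, 1 atm) above the reactant at its lowest located minimum at ωB97M-V/def2-TZVP//B3LYP-D3(BJ)/def2-SVP in the gas phase. The barrier, counted from the reactant at its lowest located minimum, moves by 1.0 kcal/mol when free energy (low modes after Grimme, 1 atm) takes the place of electronic energy at B3LYP-D3(BJ)/def2-SVP in the gas phase: the two values count as about the same.

The standard state is the last switch. For the harmonic treatment, I note a barrier of 30.4 kcal/mol in free energy (harmonic, 1 M) above the reactant at its lowest located minimum at ωB97M-V/def2-TZVP//B3LYP-D3(BJ)/def2-SVP in the gas phase. For the low-mode treatment, I note a barrier of 30.2 kcal/mol in free energy (low modes after Grimme, 1 M) above the reactant at its lowest located minimum at ωB97M-V/def2-TZVP//B3LYP-D3(BJ)/def2-SVP in the gas phase.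

Now the starting point. This is one molecule, so no pair of partners enters. Everything so far starts from the reactant at its lowest located minimum. The path also has a minimum of its own at its reactant end. Counted from there, I have a barrier of 30.7 kcal/mol in electronic energy above the minimum at the reactant end of the path at ωB97M-V/def2-TZVP//B3LYP-D3(BJ)/def2-SVP in the gas phase.

Now I look at where the step leads. I note a reaction energy of -0.7 kcal/mol in electronic energy between the minima at the two ends of the path at B3LYP-D3(BJ)/def2-SVP in the gas phase. I finish on a reaction energy of -12.2 kcal/mol in electronic energy between the minima at the two ends of the path at ωB97M-V/def2-TZVP//B3LYP-D3(BJ)/def2-SVP in the gas phase.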